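`O=C(C(F)(F)F)[C@H:1]1[CH:2]=[CH:7][CH2:3][C:4](=O)[O:8]1>>O=[C:4]=[O:8].O=C(C(F)(F)F)/[CH:1]=[CH:2]\[CH:7]=[CH2:3]`

`O=[C:4]1[CH2:3][CH:7]=[CH:2][C@H:1](c2ccc(C(F)(F)F)cc2)[O:8]1>>O=[C:4]=[O:8].FC(F)(F)c1ccc(/[CH:1]=[CH:2]\[CH:7]=[CH2:3])cc1`

The two reactions shown share their class: either one, taken from left to right as drawn, is a retro-hetero-Diels-Alder loss of carbon dioxide from a 3,6-dihydro-2-pyranone to a diene.

Same in both: the left-hand side is one molecule built on a six-membered ring with one ring oxygen, and the right-hand side is two molecules, carbon dioxide and an open-chain diene. Ring atoms by label, going round: C1, C2, C7, C3, C4, O8. On the right, the carbon dioxide is C4 and O8 plus the carbonyl oxygen that C4 already carries on the left. The diene is the chain C1, C2, C7, C3.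

Bond changes, told once for both members: C3-C4 breaks and C1-O8 breaks, which splits the ring into those two molecules. C2-C1 rises to a double bond, C3-C7 rises to a double bond, and O8-C4 rises to a double bond. C7-C2 drops to a single bond. All three new double bonds sit between atoms already joined on the left.

The one thing changed is the group on C1. In the trifluoroacetyl member it is a carbonyl carbon bearing a trifluoromethyl group. In the 4-(trifluoromethyl)phenyl member it is a phenyl ring joined to C1 through one ring carbon, with a trifluoromethyl group on the ring carbon opposite. On the left, the group sits directly on C1, an atom whose bonds change, beside O8 and C2. On the right, it is still on C1, now an end carbon of the diene.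

At neither level is a structure relaxed again: reactants and products stand as optimised at B3LYP-D3(BJ)/def2-SVP; reaction energies are ranked with their signs, the more negative being the lower, and not ranked at 1.0 kcal/mol or less apart; either member's reaction energy is a difference between the separate, relaxed molecules of the two sides: right-hand side less left-hand side; gas phase and electronic energy are common to the four reaction energies.

The trifluoroacetyl member has a reaction energy of -4.5 kcal/mol at B3LYP-D3(BJ)/def2-SVP, the 4-(trifluoromethyl)phenyl member one of -1.1 kcal/mol; the difference comes to 3.4 kcal/mol, and the lower value belongs to the trifluoroacetyl member.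

At ωB97M-V/def2-TZVP the trifluoroacetyl member shows a reaction energy of -2.9 kcal/mol, the 4-(trifluoromethyl)phenyl member one of 0.4 kcal/mol: a difference of 3.3 kcal/mol, and the trifluoroacetyl member lies lower.

The difference, the 4-(trifluoromethyl)phenyl member's reaction energy less the trifluoroacetyl member's, is what a formal exchange would cost or give: the 4-(trifluoromethyl)phenyl member's reaction forwards together with the trifluoroacetyl member's backwards.

Between B3LYP-D3(BJ)/def2-SVP and ωB97M-V/def2-TZVP the shifts in reaction energy are +1.6 kcal/mol for the trifluoroacetyl member, +1.5 kcal/mol for the 4-(trifluoromethyl)phenyl member; the difference reads +3.4 kcal/mol at B3LYP-D3(BJ)/def2-SVP and +3.3 kcal/mol at ωB97M-V/def2-TZVP and so changes by 0.1 kcal/mol.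

For 387 pairs from 306 reactions of the class, by size, reaction energies shift by 1.3 kcal/mol in the median and differences change by 0.4 kcal/mol; eight in ten differences change by no more than 1.2 kcal/mol; a lower member can be named at B3LYP-D3(BJ)/def2-SVP in 285 pairs: at ωB97M-V/def2-TZVP the same member is lower in 254, the other in none, and the call is too close in 31; this pair is part of that count.

For one more pair from the class, the difference at ωB97M-V/def2-TZVP can be put equal to the one at B3LYP-D3(BJ)/def2-SVP, a rule that is off by 1.2 kcal/mol or less eight times out of ten; the lower member stays the lower in 254 of 285 pairs that can be ranked; the 0.4 kcal/mol of a difference compares with 1.3 kcal/mol for a reaction energy on its own: at least double; the accuracy of either level is not what these counts test.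

For this pair the rule is off by 0.1 kcal/mol, a miss within the 1.2 kcal/mol that covers eight pairs in ten; and the trifluoroacetyl member keeps the lower reaction energy from B3LYP-D3(BJ)/def2-SVP to ωB97M-V/def2-TZVP.

How often such an estimate holds was counted on some computed cases of the class; for further cases it may hold less often.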